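Bonds to make in `Fc1ccc([N:4]=[N+:3]=[N-:9])cc1.c1coc([C:6]#[CH:7])c1>>Fc1ccc(-[n:4]2[n:3][n:9][c:6](-c3ccco3)[cH:7]2)cc1`: N4-C7 and N9-C6, and none is drawn as breaking. As drawn, from left to right, this step is a 1,3-dipolar cycloaddition of an azide to an alkyne.

Reading the labels: N4 is the azide nitrogen on the fluorophenyl ring, N3 is the middle nitrogen and N9 is the terminal one. C6 carries the furan ring and C7 carries the hydrogen. N4 ends up bonded to C7 and N9 to C6, so the product has a five-membered ring of N4, N3, N9, C6 and C7.

Note to self: the saddle point and the minima on both sides were optimised at B3LYP-D3(BJ)/def2-SVP, and every other level below is a single point on those geometries. How high is the barrier for this step? How far does that number differ from level to level on the same structures? And what energy lies between the two sides of the reaction?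

What follows is electronic energy at B3LYP-D3(BJ)/def2-SVP in the gas phase, with each barrier counted from the separated molecules, wherever nothing else is named.

Shifts go down on the page before any barrier, with the levels taken in the order of their names. For the first single point, from B3LYP-D3(BJ)/def2-SVP to B3LYP/6-31G(d)//B3LYP-D3(BJ)/def2-SVP the barrier, counted from the separated molecules, rises by 4.3 kcal/mol; both barriers are in electronic energy in the gas phase. For the second, from B3LYP-D3(BJ)/def2-SVP to PBE0-D3(BJ)/def2-TZVP//B3LYP-D3(BJ)/def2-SVP the barrier, counted from the separated molecules, rises by 2.8 kcal/mol; both barriers are in electronic energy in the gas phase. Two single points remain, with one functional name and two basis sets. For the third, from B3LYP-D3(BJ)/def2-SVP to ωB97X-D/def2-SVP//B3LYP-D3(BJ)/def2-SVP the barrier, counted from the separated molecules, rises by 4.3 kcal/mol; both barriers are in electronic energy in the gas phase. For the fourth, from B3LYP-D3(BJ)/def2-SVP to ωB97X-D/def2-TZVP//B3LYP-D3(BJ)/def2-SVP the barrier, counted from the separated molecules, rises by 7.8 kcal/mol; both barriers are in electronic energy in the gas phase.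

Now the barriers themselves, in the same order. The reference entry from the calculation is a barrier that comes to 13.2 kcal/mol in electronic energy above the separated molecules at B3LYP-D3(BJ)/def2-SVP in the gas phase. The same saddle point carries a barrier that comes to 17.5 kcal/mol in electronic energy above the separated molecules at B3LYP/6-31G(d)//B3LYP-D3(BJ)/def2-SVP in the gas phase. The second single point gives a barrier that comes to 16.0 kcal/mol in electronic energy above the separated molecules at PBE0-D3(BJ)/def2-TZVP//B3LYP-D3(BJ)/def2-SVP in the gas phase. The third gives a barrier that comes to 17.5 kcal/mol in electronic energy above the separated molecules at ωB97X-D/def2-SVP//B3LYP-D3(BJ)/def2-SVP in the gas phase. The fourth gives a barrier that comes to 21.0 kcal/mol in electronic energy above the separated molecules at ωB97X-D/def2-TZVP//B3LYP-D3(BJ)/def2-SVP in the gas phase.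

Now the two ends of the step: what separates `[N-]=[N+]=Nc1ccc(F)cc1` and `C#Cc1ccco1` from `Fc1ccc(-n2cc(-c3ccco3)nn2)cc1`? The reference entry is a -72.9 kcal/mol reaction energy in electronic energy between the separate, relaxed molecules of the two sides at B3LYP-D3(BJ)/def2-SVP in the gas phase. The first single point gives a -69.0 kcal/mol reaction energy in electronic energy between the separate, relaxed molecules of the two sides at B3LYP/6-31G(d)//B3LYP-D3(BJ)/def2-SVP in the gas phase. The second gives a -76.4 kcal/mol reaction energy in electronic energy between the separate, relaxed molecules of the two sides at PBE0-D3(BJ)/def2-TZVP//B3LYP-D3(BJ)/def2-SVP in the gas phase. The third gives a -79.9 kcal/mol reaction energy in electronic energy between the separate, relaxed molecules of the two sides at ωB97X-D/def2-SVP//B3LYP-D3(BJ)/def2-SVP in the gas phase. The fourth gives a -72.5 kcal/mol reaction energy in electronic energy between the separate, relaxed molecules of the two sides at ωB97X-D/def2-TZVP//B3LYP-D3(BJ)/def2-SVP in the gas phase.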